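Start with what is on the drawing. In the ketene `C[C:2](=[C:3]=O)C(C)C`, C2 carries a methyl group and an isopropyl group and is double-bonded to C3, the middle carbon, which also holds the ketene oxygen. In the aldehyde `CC[CH:7]=[O:5]`, C7 carries an ethyl group and one hydrogen and is double-bonded to O5. The product `CC[C@@H:7]1[O:5][C:3](=O)[C@@:2]1(C)C(C)C` is a lactone with a four-membered ring. Two bonds form, C2-C7 and C3-O5. C2-C3 drops to a single bond, and C7-O5 drops to a single bond too. In the product, C2 has four carbon neighbours and C7 still carries its ethyl group.

From these structures one would expect C3 to be the strongly electrophilic carbon and O5 to attack it. The forecaster reasoned that C2 would be the nucleophilic end of the ketene and that C7 would swing toward it only later. It concluded that C3-O5 would change before C2-C7. It pictured one transition state and one continuous descent, and it argued that no charged intermediate would be stabilised enough to appear as a minimum. The forecaster assumed that the aldehyde would be a modest electrophile with no Lewis acid present, so it expected a barrier in the usual range for uncatalysed thermal cycloadditions of this sort. The forecaster judged that the oxygen bond would be well along while the carbon bond would still be long, and it judged the transition state central.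

Now the calculation. For the numbers that come next, the level is B3LYP-D3(BJ)/def2-SVP in the gas phase and the energies are given in electronic energy, unless something else is named; a barrier is counted from the complex of the two partners. Charges are IAO charges and bond orders are Wiberg bond orders in the IAO basis. What to watch along the path are the two forming bonds, C2-C7 and C3-O5: their lengths and their bond orders, with the energy beside them. Take a point near the reactant end of the path, with those two contacts in view. 1% into the stretch of the path in which the bonds change, the electronic energy at B3LYP-D3(BJ)/def2-SVP in the gas phase stands at 14.4 kcal/mol above the complex of the two partners; C2-C7 is 2.64 Å long (bond order 0.05), C3-O5 is 2.33 Å long (0.06).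

Next comes the top of the path and its place along the stretch. The transition state comes at 31% of the stretch of the path in which the bonds change. On the position of that top, the blind forecast that the transition state would be central does not hold: judged by how far the bond changes have come, the transition state is early. How high is it? The calculation has a barrier in electronic energy above the complex of the two partners at B3LYP-D3(BJ)/def2-SVP in the gas phase that comes to 26.2 kcal/mol. A second functional on the same geometry gives a barrier in electronic energy above the complex of the two partners at ωB97M-V/def2-TZVP//B3LYP-D3(BJ)/def2-SVP in the gas phase that comes to 28.6 kcal/mol. On the height, the blind forecast of 30.0 kcal/mol for the barrier in electronic energy above the complex of the two partners at B3LYP-D3(BJ)/def2-SVP in the gas phase came out 3.8 kcal/mol too high.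

Now the product side of the top, with the same two bonds in view. 76% into the stretch of the path in which the bonds change, the electronic energy at B3LYP-D3(BJ)/def2-SVP in the gas phase stands at 0.9 kcal/mol below the complex of the two partners; C2-C7 is 1.74 Å long (bond order 0.85), C3-O5 is 1.40 Å long (0.95).

Do the two bonds change together or one after the other? For each bond, one number marks its progress along the stretch. C2-C7 is half changed at 42% of the stretch of the path in which the bonds change, and C3-O5 is half changed at 37% of that stretch. The blind forecast that C3-O5 would change before C2-C7 along the path stays open: the calculation does not settle it. Last comes the overall shape of the path. The forecast that the path would run in one stage holds: the path has a single stage.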